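Start with the left side as drawn, `[H]/[N:2]=[N:7]/C[CH:9](N)[OH:4]`: C9 carries an amino group, the hydroxyl oxygen O4 with its hydrogen H4, and the hydrogen H9. A methylene carbon joins C9 to N7, and N7 is double-bonded to N2, which has one hydrogen of its own. The right side is `N[C:9](C[NH:7][NH2:2])=[O:4]`: C9 has O4 as a carbonyl oxygen and keeps its amino group, the methylene carbon is still there, N7 carries the former H9, and N2 carries the former H4 beside the hydrogen it already had.

Reading across the arrow, N7-H9 forms and N2-H4 forms, while C9-H9 breaks and O4-H4 breaks. C9-O4 rises to a double bond and N7-N2 drops to a single bond. So two hydrogens change places in this one step: H9 goes to N7, H4 goes to N2. At the saddle point the reacting atoms form a ring of six atoms.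

The saddle point and the minima on both sides were optimised at B3LYP-D3(BJ)/def2-SVP, in gas phase. Every other level here is a single point on those geometries. Open questions for my notes: how high is this saddle point, what is the energy gap between the two ends of the path, and how far do these numbers differ from level to level?

What follows is electronic energy at B3LYP-D3(BJ)/def2-SVP in the gas phase wherever nothing else is named, with each barrier counted from the minimum at the reactant end of the path. The geometry's own level puts this step at a barrier of 47.6 kcal/mol in electronic energy above the minimum at the reactant end of the path at B3LYP-D3(BJ)/def2-SVP in the gas phase. The step comes with a reaction energy in electronic energy between the minima at the two ends of the path at B3LYP-D3(BJ)/def2-SVP in the gas phase that comes to -28.8 kcal/mol.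

Next, leave out the dispersion term and keep the basis set. This single point yields a barrier of 48.0 kcal/mol in electronic energy above the minimum at the reactant end of the path at B3LYP/def2-SVP//B3LYP-D3(BJ)/def2-SVP in the gas phase. Beside that barrier stands a reaction energy in electronic energy between the minima at the two ends of the path at B3LYP/def2-SVP//B3LYP-D3(BJ)/def2-SVP in the gas phase that comes to -28.9 kcal/mol. What does the dispersion term do to the barrier? At B3LYP-D3(BJ)/def2-SVP, in electronic energy, the D3(BJ) dispersion term moves the barrier, counted from the minimum at the reactant end of the path, by 0.4 kcal/mol, which counts as about the same.

Last comes a level with another functional and another basis set, again a single point on those geometries. Here the calculation arrives at a barrier of 55.7 kcal/mol in electronic energy above the minimum at the reactant end of the path at ωB97M-V/def2-TZVP//B3LYP-D3(BJ)/def2-SVP in the gas phase. Next to it I note a reaction energy in electronic energy between the minima at the two ends of the path at ωB97M-V/def2-TZVP//B3LYP-D3(BJ)/def2-SVP in the gas phase that comes to -27.3 kcal/mol. And the shift against the geometry's own level? Going from B3LYP-D3(BJ)/def2-SVP to ωB97M-V/def2-TZVP//B3LYP-D3(BJ)/def2-SVP, in electronic energy in the gas phase, raises the barrier, counted from the minimum at the reactant end of the path, by 8.1 kcal/mol.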